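Two groups stand out in the drawing, a methyl group on the pyrone ring and a dimethylamide group on the alkyne: `C[c:2]1[cH:1][cH:8]c(=O)o[cH:3]1.CN(C)C(=O)[C:9]#[CH:4]>>CN(C)C(=O)[C:9]1=[CH:4][C@H:3]2OC(=O)[C@@H:8]1[CH:1]=[C:2]2C`. The step drawn here, read from left to right, is a Diels-Alder reaction of a 2-pyrone with an alkyne.

The molecule on the left is a methyl-substituted pyrone, a six-membered ring that holds one ring oxygen and one ring carbonyl group. Within that ring, C3 carries one hydrogen and is bonded to the ring oxygen, while C8 carries one hydrogen and is bonded to the carbonyl carbon. Between these two atoms lie C2, which bears the methyl group, and C1, which bears a hydrogen. C2 is therefore the direct neighbour of C3. The pyrone is drawn with double bonds at C2-C3 and C8-C1, joined through the single bond C1-C2.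

The second molecule is a terminal alkyne. Its C4 end carries a hydrogen, and its C9 end carries the carbonyl carbon of the dimethylamide group, whose nitrogen holds two methyl groups.

The product side shows one bicyclic molecule. Two bonds form: C3-C4 joins the ring carbon beside the oxygen to the hydrogen-bearing alkyne carbon, and C8-C9 joins the ring carbon beside the carbonyl group to the amide-bearing alkyne carbon. C8-C1 drops to a single bond, C2-C3 drops to a single bond, and C1-C2 rises to a double bond. C9-C4, a triple bond in the alkyne, is drawn as a double bond in the product.

Each reaction energy is taken between the separate, relaxed molecules of the two sides; both levels are run on one set of geometries, from B3LYP-D3(BJ)/def2-SVP; the energies are electronic, in the gas phase. For this step the calculation gives a reaction energy of -31.0 kcal/mol at B3LYP/def2-SVP and of -40.5 kcal/mol at B3LYP-D3(BJ)/def2-SVP, a shift of -9.5 kcal/mol. Over 389 counted steps of this class, shifts run from -10.6 kcal/mol to -7.8 kcal/mol in eight cases of ten, with a median of -9.0 kcal/mol; this step, one of those counted, lies inside that span. With a further step of this class in hand, the estimate of the reaction energy at B3LYP-D3(BJ)/def2-SVP is the value at B3LYP/def2-SVP less 9.0 kcal/mol, usually to within 1.6 kcal/mol, that span's farthest reach from its median; what the margin covers is the shift's spread among the counted steps, not the error of either level. Worked on this step, -31.0 kcal/mol less 9.0 kcal/mol makes -40.0 kcal/mol; the calculation at B3LYP-D3(BJ)/def2-SVP has -40.5 kcal/mol; the two values lie 0.5 kcal/mol apart, inside the margin.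

How often such an estimate holds was counted on some computed cases of the class; for further cases it may hold less often.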